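Start with the drawing: `Cl[C:5]1=[CH:8]C[CH:2]=[CH:6]1.Fc1cccc([CH:3]=[O:4])c1>>Fc1cccc([C@@H:3]2[C@@H:2]3C[C@@H:8]([C:5](Cl)=[CH:6]3)[O:4]2)c1`. Partner A is `Cl[C:5]1=[CH:8]C[CH:2]=[CH:6]1`, which bears C2, C5, C6 and C8, and partner B is `[O:4]=[CH:3]c1cccc(F)c1`, which bears C3 and O4. Partner A is a five-membered ring. Its chlorine stands on C5, right beside the reacting carbon C8, while C6, beside the reacting carbon C2, carries a hydrogen. A ring methylene links C2 and C8. In partner B, C3 carries a hydrogen and the fluorophenyl group, and O4 is the aldehyde oxygen with nothing else on it.

The step drawn here, read from left to right, is a hetero-Diels-Alder reaction of a diene with a heterodienophile.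

Two new bonds form, C2-C3 and C8-O4. C3-O4 drops to a single bond, and so do C5-C8 and C2-C6. C6-C5 rises to a double bond, so the chlorine ends up on a ring alkene carbon. That leaves several questions for the bench chemist. How long are the new bonds at the top of the path? Does the path stop at an intermediate on the way? Which partner hands electrons to the other? How high is the climb, and what does it cost to bend each partner into shape?

The transition state is exo, and its reacting atoms form a ring of six atoms. The optimised structure has lengths of 2.03 Å for C2-C3 and 1.96 Å for C8-O4 at the transition state. The finished product closes with C2-C3 at 1.58 Å at the product end of the path and C8-O4 at 1.45 Å.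

A note on the yardstick: bond orders are Wiberg bond orders in the IAO basis and charges are IAO charges, at B3LYP-D3(BJ)/def2-SVP. How far has each new bond come? C2-C3 has made 52% of its change in bond order at the transition state, and C8-O4 has made 45% of its change in bond order. In plain bond orders, the bond order of C8-O4 at the transition state, 0.41, is smaller than that of C2-C3, 0.49. The aldehyde's carbon-oxygen bond stands at a C3-O4 bond order of 1.36 at the transition state, and the ring bond between the two inner diene carbons stands at a C6-C5 bond order of 1.46. For the balance between the two new bonds, the calculation finds a synchronicity of 0.93 at the transition state. As for an intermediate, the path runs in one stage, and the saddle point is central.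

Now the flow of electrons. Partner A has given up 0.26 e of charge at the transition state, and partner B has taken up 0.26 e of charge at the transition state. On the orbital side, the gap from the HOMO of partner A to the LUMO of partner B at B3LYP-D3(BJ)/def2-SVP, 4.1 eV, is smaller than the gap from the HOMO of partner B to the LUMO of partner A at B3LYP-D3(BJ)/def2-SVP, 6.4 eV.

Next come the energies. Unless the sentence names something else, read every energy as electronic energy at PBE0-D3(BJ)/def2-SVP on geometries from B3LYP-D3(BJ)/def2-SVP in the gas phase and every barrier as measured from the separated molecules. How high is the climb? The calculation gives a 15.8 kcal/mol barrier in electronic energy above the separated molecules at PBE0-D3(BJ)/def2-SVP//B3LYP-D3(BJ)/def2-SVP in the gas phase. What does the bending cost, and what comes back from the contact between the partners? The 25.5 kcal/mol of electronic energy to distort partner A, the 15.1 kcal/mol of electronic energy to distort partner B and the electronic interaction energy of -21.4 kcal/mol between them add up to the barrier of 19.2 kcal/mol in electronic energy above the separated molecules at B3LYP-D3(BJ)/def2-SVP in the gas phase. Where does the step end? The bicyclic product closes the path with a reaction energy of -15.4 kcal/mol in electronic energy between the separate, relaxed molecules of the two sides at PBE0-D3(BJ)/def2-SVP//B3LYP-D3(BJ)/def2-SVP in the gas phase.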